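`C1CC1[NH2+:4][BH3-:5].COC[N:7]=[CH2:9]`

Notes on this one, straight from the drawing. A cyclopropyl group sits on N4 of the amine borane, a methoxymethyl group sits on N7 of the imine, and the whole step reads `C1CC1[NH2+:4][BH3-:5].COC[N:7]=[CH2:9]>>C1CC1[NH:4][BH2:5].COC[NH:7][CH3:9]`. As drawn, from left to right, this step is a transfer of two hydrogens from an amine borane to an imine.

Left side. In the amine borane `[BH3-:5][NH2+:4]C1CC1`, N4 carries a formal plus charge and B5 a formal minus charge. Nitrogen has two hydrogens and boron has three; the ones that react are H4 on N4 and H5 on B5. The imine `[CH2:9]=[N:7]COC` has a double bond C9-N7, and C9 is a methylene end.

Right side. In `[BH2:5][NH:4]C1CC1`, N4 has one hydrogen, B5 has two, and neither atom carries a formal charge. The other product, `CNCOC`, is a secondary amine.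

Two bonds are new: H4-N7 and H5-C9. Two are gone: H4-N4 and B5-H5. C9-N7 drops to a single bond. H4 starts on the formally positive nitrogen and ends on N7. H5 starts on the formally negative boron and ends on C9, which makes C9 a methyl carbon.

The class is one in which two molecules become two others; for both reaction energies the reactant side's energy is taken off the product side's: a difference between the separate, relaxed molecules of the two sides; the level is B3LYP-D3(BJ)/def2-SVP in the gas phase, for geometries and harmonic frequencies too; 298.15 K, every species an ideal gas at 1 atm. In electronic energy the reaction energy is -32.1 kcal/mol, in free energy -30.7 kcal/mol: this step's correction comes to +1.4 kcal/mol. By itself the entropy term is +0.1 kcal/mol: no molecule is gained or lost, so little free motion is traded for vibration or back; zero-point energy and thermal enthalpy make up the other +1.3 kcal/mol of the correction. Across all classes, over 2,071 computed steps in which two molecules become two others (none larger than 23 non-hydrogen atoms), +1.9 kcal/mol is the median correction, and from +0.1 kcal/mol to +3.7 kcal/mol lie four in five; without a class to go by, the estimate is the electronic reaction energy plus 1.9 kcal/mol, give or take 1.8 kcal/mol. A step run backwards has the opposite correction, though, so that estimate holds only for steps like those counted. For the 127 steps counted in this class alone the correction has a median of +1.8 kcal/mol and spans +1.1 kcal/mol to +2.8 kcal/mol in four cases of five; this step lies inside that range. To estimate the reaction energy in free energy of a further step of this class, add 1.8 kcal/mol to its electronic reaction energy and allow 1.0 kcal/mol, that range's farthest reach from its median; a margin here is on the correction alone, not on the reaction energy's own accuracy. On this step, by the count of molecules alone, -32.1 kcal/mol plus 1.9 kcal/mol gives -30.2 kcal/mol, 0.5 kcal/mol from the computed -30.7 kcal/mol: inside the count's margin of 1.8 kcal/mol. Worked with the class's median, -32.1 kcal/mol plus 1.8 kcal/mol comes to -30.3 kcal/mol, 0.4 kcal/mol from the computed -30.7 kcal/mol, inside the class's margin of 1.0 kcal/mol; here the class's rule comes nearer.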